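`C[CH2:4][OH:3].C1COC(C[CH:5]=[O:9])O1>>C[CH:4]=[O:3].C1COC(C[CH2:5][OH:9])O1`

`C[CH2:4][OH:3].CC(C)OC[CH:5]=[O:9]>>C[CH:4]=[O:3].CC(C)OC[CH2:5][OH:9]`

The two reactions shown share their class: either one, taken from left to right as drawn, is an uncatalysed transfer of two hydrogens from an alcohol to a carbonyl group.

One group is swapped between the two structures: the 1,3-dioxolan-2-yl member carries a 1,3-dioxolan-2-yl ring where the isopropoxy member carries an isopropoxy group. In each member the left-hand side holds ethanol and an aldehyde. In ethanol, H4 is bonded to C4 and H3 to O3; in the aldehyde, C5 and O9 are the carbon and oxygen of the carbonyl group. The right-hand side holds acetaldehyde, from the ethanol, and a primary alcohol, from the aldehyde. For both reactions alike, H4-C5 forms and H3-O9 forms, while H4-C4 breaks and O3-H3 breaks. C4-O3 rises to a double bond, and C5-O9 drops to a single bond. The changed group belongs to the aldehyde partner and stands further off from the reacting atoms, on the methylene carbon next to C5. The 1,3-dioxolan-2-yl ring is joined to that methylene through the ring carbon between its two oxygens, the isopropoxy group through its oxygen. On the right-hand side the group keeps this place, on the methylene next to the alcohol carbon C5.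

A difference of 1.0 kcal/mol or less is too close to call; above that, the lower reaction energy is the more negative or less positive one; the reaction energies compared come from the single level B3LYP-D3(BJ)/def2-SVP, for the gas phase; both reaction energies are defined alike: the difference between the separate, relaxed molecules of the two sides, with the left-hand side subtracted; reactants and products keep the structures optimised at B3LYP-D3(BJ)/def2-SVP, where their harmonic frequencies are computed as well; the conditions behind a free energy are an ideal gas at 1 atm for each molecule, and 298.15 K.

In electronic energy the 1,3-dioxolan-2-yl member shows a reaction energy of -4.6 kcal/mol, the isopropoxy member one of -5.1 kcal/mol: a difference of 0.5 kcal/mol, too close to call.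

The 1,3-dioxolan-2-yl member has a reaction energy of -3.8 kcal/mol in free energy, the isopropoxy member one of -5.0 kcal/mol: the isopropoxy member is lower in reaction energy by 1.2 kcal/mol.

Subtracting the 1,3-dioxolan-2-yl member's reaction energy from the isopropoxy member's gives the energy of a formal exchange: the isopropoxy member's reaction forwards, the 1,3-dioxolan-2-yl member's backwards.

As the kind of energy changes, the 1,3-dioxolan-2-yl member's reaction energy shifts by +0.8 kcal/mol, the isopropoxy member's by +0.1 kcal/mol; that takes the difference from -0.5 kcal/mol to -1.2 kcal/mol: a change of 0.7 kcal/mol.

For this class the count runs over 242 pairs, which draw on 215 reactions: a reaction energy shifts by 0.9 kcal/mol in the median, a difference by 0.4 kcal/mol (sizes only); eight in ten differences change by 0.9 kcal/mol at most; for the 153 pairs that can be ranked in electronic energy, the ranking in free energy is the same in 142, reversed in none and too close to call in 11; this pair is one of the pairs counted for the class.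

On a further pair from this class, the difference in free energy can be put equal to the one in electronic energy, a rule that is off by 0.9 kcal/mol or less eight times out of ten; of the 153 ranked pairs the ranking survives in 142; a difference changes by 0.4 kcal/mol in the median, a reaction energy on its own shifts by 0.9 kcal/mol: at least twice as much; the 0.9 kcal/mol reflects how the differences scatter, not how accurate the harmonic treatment is.

Carried over unchanged, this pair's difference would be off by 0.7 kcal/mol, within the 0.9 kcal/mol allowed; and a ranking is possible in free energy (the isopropoxy member lower) but not in electronic energy.

How often such an estimate holds was counted on some computed cases of the class; for further cases it may hold less often.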